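`FC(F)[C:9]1=[CH:1][CH2:4][CH2:5]1`

What does the barrier of the step below come to in two kinds of calculation on one set of geometries, where does that result stand among the steps of its class, and what allowance goes with a next step of the class? A difluoromethyl group sits on C9, the neighbouring C1 carries one hydrogen, and C4 and C5 are methylene carbons with two hydrogens each; the step as drawn is `FC(F)[C:9]1=[CH:1][CH2:4][CH2:5]1>>FC(F)[C:9]([CH:1]=[CH2:4])=[CH2:5]`. The step drawn here, read from left to right, is an electrocyclic ring opening of a cyclobutene.

The reactant `FC(F)[C:9]1=[CH:1][CH2:4][CH2:5]1` is a four-membered carbocycle with its ring atoms in the order C9, C1, C4, C5, and C5 is joined back to C9. C9 and C1 share the one ring double bond, and the other three ring bonds, C4-C1, C4-C5 and C9-C5, are single. The neighbours of C9 are C1, C5 and the carbon of the difluoromethyl group. That group's carbon bears two fluorine atoms and one hydrogen, and none of its bonds is among those that change.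

The one bond that breaks is C4-C5, the ring bond opposite the double bond, and with it the ring is lost. C1-C9 drops to a single bond. C4-C1 rises to a double bond, and C9-C5 rises to a double bond. Each of these three pairs of atoms is bonded on both sides of the arrow, so what changes there is the order alone. The product `[CH2:4]=[CH:1][C:9](=[CH2:5])C(F)F` is an open-chain conjugated diene: C4 and C5 are now its two methylene ends, C1 bears its one hydrogen, and C9, an inner carbon of the chain, bears the difluoromethyl group.

Gas phase, electronic energies, barriers from the reactant at its lowest located minimum; the geometries come from B3LYP-D3(BJ)/def2-SVP. 36.7 kcal/mol at B3LYP/def2-SVP, 36.0 kcal/mol at B3LYP-D3(BJ)/def2-SVP: this step's barrier moves by -0.7 kcal/mol between the two. Its class, 208 steps computed alike, has a median of -0.7 kcal/mol for that change, with eight of ten from -1.0 kcal/mol to +0.1 kcal/mol: this step lies inside that span. A next step of this class computed alike: its barrier at B3LYP/def2-SVP plus the class's median, give or take 0.8 kcal/mol, is what to expect at B3LYP-D3(BJ)/def2-SVP: it held in eight of ten or more of these steps. Tried on this step: 36.0 kcal/mol expected, 36.0 kcal/mol found at B3LYP-D3(BJ)/def2-SVP: off by 0.0 kcal/mol, inside the allowance.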